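`F/[CH:3]=[CH:4]/[CH:9]=[CH2:8].COC(OC)[CH:5]=[O:1]`

Notes to self on this one. Fluorine stands on C3, one end of the diene, and the other end, C8, is a plain methylene. The aldehyde carbon C5 carries the dimethoxymethyl group, and its oxygen is O1. As drawn: `F/[CH:3]=[CH:4]/[CH:9]=[CH2:8].COC(OC)[CH:5]=[O:1]>>COC(OC)[C@@H:5]1[CH2:8][CH:9]=[CH:4][C@@H:3](F)[O:1]1`.

As drawn, from left to right, this step is a hetero-Diels-Alder reaction of a diene with a heterodienophile.

Two bonds form, C8-C5 and C3-O1. C5-O1 drops to a single bond, as do C8-C9 and C4-C3, and C9-C4 rises to a double bond. The product is a six-membered ring of O1, C3, C4, C9, C8 and C5, with fluorine on C3 and the dimethoxymethyl group on C5.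

The saddle point and the minima on both sides were optimised at B3LYP-D3(BJ)/def2-SVP, and every other level here is a single point on those geometries. At the saddle point the reacting atoms form a ring, and the form is exo, with dimethoxymethyl as the reference group. How high is this barrier, and how far does the number differ from one level to the next? And what becomes of the reaction energy?

Unless something else is named, an energy here is an electronic energy at B3LYP-D3(BJ)/def2-SVP in the gas phase and a barrier is counted from the separated molecules.

Shifts come before values. With one basis set swapped for another, in electronic energy in the gas phase, the change from B3LYP-D3(BJ)/def2-SVP to B3LYP-D3(BJ)/6-31G(d)//B3LYP-D3(BJ)/def2-SVP moves the barrier, counted from the separated molecules, by 0.1 kcal/mol: the two values count as about the same. Staying on that basis set, in electronic energy in the gas phase, the change from B3LYP-D3(BJ)/def2-SVP to B3LYP/6-31G(d)//B3LYP-D3(BJ)/def2-SVP raises the barrier, counted from the separated molecules, by 8.3 kcal/mol. Next comes another functional on the basis set of the geometry's own level, where in electronic energy in the gas phase, the change from B3LYP-D3(BJ)/def2-SVP to ωB97X-D/def2-SVP//B3LYP-D3(BJ)/def2-SVP raises the barrier, counted from the separated molecules, by 3.2 kcal/mol. For that same functional on the other basis set, in electronic energy in the gas phase, the change from B3LYP-D3(BJ)/def2-SVP to ωB97X-D/def2-TZVP//B3LYP-D3(BJ)/def2-SVP raises the barrier, counted from the separated molecules, by 8.2 kcal/mol. One further functional remains, and there in electronic energy in the gas phase, the change from B3LYP-D3(BJ)/def2-SVP to ωB97M-V/def2-TZVP//B3LYP-D3(BJ)/def2-SVP raises the barrier, counted from the separated molecules, by 6.3 kcal/mol.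

Now the barriers, in the same order. The geometry's own level gives an 11.5 kcal/mol barrier at B3LYP-D3(BJ)/def2-SVP in the gas phase, in electronic energy, above the separated molecules. The swapped basis set comes with an 11.4 kcal/mol barrier at B3LYP-D3(BJ)/6-31G(d)//B3LYP-D3(BJ)/def2-SVP in the gas phase, in electronic energy, above the separated molecules. Next in line stands a 19.8 kcal/mol barrier at B3LYP/6-31G(d)//B3LYP-D3(BJ)/def2-SVP in the gas phase, in electronic energy, above the separated molecules. The second functional brings a 14.7 kcal/mol barrier at ωB97X-D/def2-SVP//B3LYP-D3(BJ)/def2-SVP in the gas phase, in electronic energy, above the separated molecules. On its other basis set the calculation has a 19.7 kcal/mol barrier at ωB97X-D/def2-TZVP//B3LYP-D3(BJ)/def2-SVP in the gas phase, in electronic energy, above the separated molecules. The list closes with a 17.8 kcal/mol barrier at ωB97M-V/def2-TZVP//B3LYP-D3(BJ)/def2-SVP in the gas phase, in electronic energy, above the separated molecules.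

Now the reaction energies, in that order again. The geometry's own level has a reaction energy of -39.6 kcal/mol at B3LYP-D3(BJ)/def2-SVP in the gas phase, in electronic energy, between the separate, relaxed molecules of the two sides. Then comes a reaction energy of -38.8 kcal/mol at B3LYP-D3(BJ)/6-31G(d)//B3LYP-D3(BJ)/def2-SVP in the gas phase, in electronic energy, between the separate, relaxed molecules of the two sides. The third entry is a reaction energy of -32.3 kcal/mol at B3LYP/6-31G(d)//B3LYP-D3(BJ)/def2-SVP in the gas phase, in electronic energy, between the separate, relaxed molecules of the two sides. The second functional gives a reaction energy of -45.4 kcal/mol at ωB97X-D/def2-SVP//B3LYP-D3(BJ)/def2-SVP in the gas phase, in electronic energy, between the separate, relaxed molecules of the two sides. Its other basis set gives a reaction energy of -37.7 kcal/mol at ωB97X-D/def2-TZVP//B3LYP-D3(BJ)/def2-SVP in the gas phase, in electronic energy, between the separate, relaxed molecules of the two sides. Last stands a reaction energy of -40.4 kcal/mol at ωB97M-V/def2-TZVP//B3LYP-D3(BJ)/def2-SVP in the gas phase, in electronic energy, between the separate, relaxed molecules of the two sides.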